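I start with the drawing. Here is the step: `COC(=O)C[C:7]1=[CH:8][C@@H:4](C)[C:6](=[O:9])[CH2:1]1>>COC(=O)C[C:7](/[CH:8]=[CH:4]/C)=[CH2:1].[C-:6]#[O+:9]`. The left side is one molecule, and its ring has five atoms. C6 is the ketone carbon, with O9 on it. Its two ring neighbours differ. C4 carries a methyl group and one hydrogen. C1 is a methylene with two hydrogens. C4 is joined to C8, and C1 is joined to C7. C7 and C8 share the ring double bond. C8 carries one hydrogen. C7 also carries a methylene that leads to the methyl ester group.

Now the right side. It holds two species: a diene and carbon monoxide. I trace the diene atom by atom. C1, C7, C8 and C4 form its chain of four carbons. The methyl group stays on C4. The ester arm stays on C7. C6 and O9 leave as one molecule.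

So I can list the changes. C4-C6 breaks. C1-C6 breaks. C4-C8 rises to a double bond. C7-C1 rises to a double bond. C8-C7 drops to a single bond. C6-O9 rises to a triple bond. That settles the reading of the drawing.

The step drawn here, read from left to right, is a cheletropic loss of carbon monoxide from a cyclic ketone to a diene.

What should happen, going by these structures alone? The forecaster argued that this loss of carbon monoxide would be thermally allowed as a concerted process. The forecaster pictured that C1 and C4 would fold toward one face and that C6 would slide away sideways. The forecaster reasoned that the barrier would come from this demand and from breaking two single bonds while the new double bonds were only partly formed.

The two bonds at C6 should differ. The forecaster argued that the methyl group on C4 would stabilise any radical or cationic character there. It reasoned that C4-C6 would be the weaker bond and would stretch ahead of C1-C6.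

What about the place of the transition state? It reasoned that a stable leaving fragment and a conjugated diene would put the transition state roughly midway along the path. The forecaster concluded that no intermediate would appear and that one transition state would carry the path in a single stage.

Now I leave the drawing and take up the calculation. I will want energies and bond orders, so I fix their meaning. Barriers are counted from the minimum at the reactant end of the path; unless something else is named they are given in electronic energy, in the gas phase, at B3LYP-D3(BJ)/def2-SVP. By bond order is meant the Wiberg bond order in the IAO basis, by charge the IAO charge.

I pick a point on the path and look at C4-C6 and C1-C6 there. 24% into the stretch of the path in which the bonds change, the electronic energy at B3LYP-D3(BJ)/def2-SVP in the gas phase stands at 34.4 kcal/mol above the minimum at the reactant end of the path; C4-C6 is 1.88 Å long (bond order 0.73), C1-C6 is 1.70 Å long (0.84).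

The next thing to look at is the top of the path. Where does the transition state lie? The transition state lies at 53% of the stretch of the path in which the bonds change. I commit to that position and ask how it reads against the bond changes. The blind forecast that the transition state would be central holds: judged by how far the bond changes have come, the transition state is central.

How high is that top? The saddle point carries a 50.3 kcal/mol barrier in electronic energy above the minimum at the reactant end of the path at B3LYP-D3(BJ)/def2-SVP in the gas phase. Beside it stands a 53.6 kcal/mol barrier in electronic energy above the minimum at the reactant end of the path at ωB97M-V/def2-TZVP//B3LYP-D3(BJ)/def2-SVP in the gas phase. As to the height of the saddle point, the blind forecast of 48.0 kcal/mol for the barrier in electronic energy above the minimum at the reactant end of the path at B3LYP-D3(BJ)/def2-SVP in the gas phase lies 2.3 kcal/mol under the calculated value.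

Do the two ring bonds at C6 change together or one after the other? C4-C6 reaches half of its change at 46% of the stretch of the path in which the bonds change, and C1-C6 reaches half of its change at 50% of that stretch. The blind forecast that C4-C6 would change before C1-C6 along the path stays open: the calculation does not settle it.

How many stages does the path have? The forecast that the path would run in one stage holds: the path runs in one stage.

The same two bonds deserve one more look. 76% into the stretch of the path in which the bonds change, the electronic energy at B3LYP-D3(BJ)/def2-SVP in the gas phase stands at 43.3 kcal/mol above the minimum at the reactant end of the path; C4-C6 is 2.40 Å long (bond order 0.14), C1-C6 is 2.35 Å long (0.17). At 76% of that stretch the path is not yet at its end: the energy there lies 16.7 kcal/mol above the minimum at the product end of the path. For the whole step the calculation gives a 26.6 kcal/mol reaction energy in electronic energy between the minima at the two ends of the path at B3LYP-D3(BJ)/def2-SVP in the gas phase.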